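Bonds to make in `c1ccc([CH:6]=[N+:2]=[N-:8])cc1.C[C:9]#[C:4]CO>>C[C:9]1=[C:4](CO)[C@H:6](c2ccccc2)[N:2]=[N:8]1`: C6-C4 and N8-C9. No drawn bond breaks outright. C6-N2 drops to a single bond, and C4-C9 is drawn triple on the left and double on the right.

The step drawn here, read from left to right, is a 1,3-dipolar cycloaddition of a diazo compound to an alkyne.

Reading the atoms off the labels: in `c1ccc([CH:6]=[N+:2]=[N-:8])cc1`, C6 carries the phenyl ring and one hydrogen, and it is joined to N2, the middle nitrogen, which is joined to the terminal N8. In `C[C:9]#[C:4]CO`, C9 carries the methyl group, C4 carries the hydroxymethyl group, and C4-C9 is the alkyne link. C6 and N8 are the two ends of the diazo unit, and C4 and C9 are the two ends of the alkyne, so the new ring closes across both. The methyl-bearing carbon ends up on the terminal nitrogen, and the hydroxymethyl-bearing carbon ends up on the phenyl-bearing carbon.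

In `C[C:9]1=[C:4](CO)[C@H:6](c2ccccc2)[N:2]=[N:8]1` the ring has five atoms: C6, N2, N8, C9 and C4. N2 and N8 are joined by a double bond, C9 and C4 are joined by a double bond, and C6 is the one saturated ring carbon, with a hydrogen and the phenyl ring on it. Each partner brings its own atoms to the ring: C6, N2 and N8 from the diazo compound, C4 and C9 from the alkyne.

Conventions for these notes: unless the sentence names something else, read every energy as electronic energy at B3LYP-D3(BJ)/def2-SVP in the gas phase and every barrier as measured from the complex of the two partners. Also, by bond order is meant the Wiberg bond order in the IAO basis.

The two distances to watch along the path are C6-C4 and N8-C9. Where does the transition state lie? The transition state lies at 33% of the stretch of the path in which the bonds change. Look at C6-C4 and N8-C9 at that spot: 33% of the way along the stretch of the path in which the bonds change, the electronic energy at B3LYP-D3(BJ)/def2-SVP in the gas phase lies 19.7 kcal/mol above the complex of the two partners; C6-C4 measures 2.24 Å (bond order 0.29), N8-C9 measures 2.29 Å (0.26).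

How high is the climb to it? The calculation gives a 19.7 kcal/mol barrier at B3LYP-D3(BJ)/def2-SVP in the gas phase, in electronic energy, above the complex of the two partners. Beside that stands a 20.8 kcal/mol barrier at ωB97M-V/def2-TZVP//B3LYP-D3(BJ)/def2-SVP in the gas phase, in electronic energy, above the complex of the two partners.

How far have the forming bonds come at the transition state? At the transition state the two forming bonds stand, on average, at 27% of their change in bond order; under 40% counts as early and over 60% as late, so it is early; the per cent of the stretch measures something else, the place on the way. The path has a single stage.

The bonds to read again on the way down are C6-C4 and N8-C9. 99% of the way along the stretch of the path in which the bonds change, the electronic energy at B3LYP-D3(BJ)/def2-SVP in the gas phase lies 32.4 kcal/mol below the complex of the two partners; C6-C4 measures 1.55 Å (bond order 0.96), N8-C9 measures 1.54 Å (0.99).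

From the point at 99% of that stretch the energy has 9.3 kcal/mol yet to fall to the minimum at the product end of the path. The step has a -41.7 kcal/mol reaction energy at B3LYP-D3(BJ)/def2-SVP in the gas phase, in electronic energy, between the minima at the two ends of the path.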